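Which atoms in this step get new partners, and how far apart do its two sides lie?

Start with the groups that sit on the reacting atoms in the drawing: `C/[N+:7]([CH2-:8])=[CH:2]/C#N.CO[CH:6]=[CH2:3]>>CO[C@H:6]1[C@@H:2](C#N)[N:7](C)[CH2:8][CH2:3]1`. The step drawn here, read from left to right, is a 1,3-dipolar cycloaddition of an azomethine ylide to an alkene.

The left side holds two molecules. In the ylide, C2 bears a cyano group and one hydrogen, and a double bond joins it to N7. N7 bears a methyl group and a formal positive charge. C8 is the ylide's methylene end, with two hydrogens and a formal negative charge. The other molecule is methyl vinyl ether, whose double bond joins C6 and C3. C6 bears the methoxy group and one hydrogen, and C3 is a methylene end with two hydrogens.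

The right side holds one neutral molecule, a saturated five-membered ring containing one nitrogen atom. Two new bonds link the ylide to the ether. C2-C6 forms between the carbon with the cyano group and the carbon with the methoxy group. C8-C3 forms between the two methylene ends. C6-C3 drops to a single bond. The double bond that N7 carries in the ylide is a single bond in the product, and the formal charges on N7 and C8 are gone. C2 and C6 are stereocentres in the product, each with its configuration drawn.

Everything here is at B3LYP-D3(BJ)/def2-SVP in the gas phase, the geometries and harmonic frequencies too; the class is one in which two molecules become one; each reaction energy is the difference between the separate, relaxed molecules of the two sides: what the product side has, less what the reactant side has. In electronic energy the reaction energy is -53.3 kcal/mol, with zero-point energy -48.6 kcal/mol: this step's correction comes to +4.7 kcal/mol. Zero-point energy is what vibrations hold even at absolute zero; where two molecules join, part of their translation and rotation turns into new vibrations, which add to the product side's zero-point energy. Over all 22,029 computed steps in which two molecules become one, whatever their class, none larger than 28 non-hydrogen atoms, the median correction is +4.5 kcal/mol, four in five from +3.4 kcal/mol to +5.6 kcal/mol; without a class to go by, the estimate is the electronic reaction energy plus 4.5 kcal/mol, give or take 1.1 kcal/mol. That margin comes from the classes counted, most of them cycloadditions, and holds less often outside them. +5.2 kcal/mol is the median correction of 449 counted steps of this one class; four in five of them lie from +4.6 kcal/mol to +6.3 kcal/mol; the step told here stands inside that range. With the class known, add 5.2 kcal/mol to a further step's electronic reaction energy to get the one with zero-point energy, with a margin of 1.1 kcal/mol, that range's farthest reach from its median; what the margin covers is the correction's spread, not the error of a reaction energy. Worked on this step, the rule by the count of molecules gives -48.8 kcal/mol; computed: -48.6 kcal/mol; 0.2 kcal/mol apart, inside the count's margin of 1.1 kcal/mol. The class's rule on this step: -53.3 kcal/mol plus 5.2 kcal/mol gives -48.1 kcal/mol, 0.5 kcal/mol from the computed -48.6 kcal/mol, inside the class's margin of 1.1 kcal/mol; on this step the rule by the count of molecules is the closer of the two.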